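`O=[c:5]1[o:4][c:1](-c2ccc(Cl)cc2)[n:3][s:6]1>>O=[C:5]=[O:4].Clc1ccc([C:1]#[N+:3][S-:6])cc1`

`O=[c:5]1[o:4][c:1](-c2c(F)c(F)c(F)c(F)c2F)[n:3][s:6]1>>O=[C:5]=[O:4].Fc1c(F)c(F)c([C:1]#[N+:3][S-:6])c(F)c1F`

The two reactions shown share their class: either one, taken from left to right as drawn, is a loss of carbon dioxide from a 1,3,4-oxathiazol-2-one to a nitrile sulfide.

Same in both: the left-hand side is one molecule, a five-membered ring running C1, N3, S6, C5, O4 and back to C1, with an exocyclic oxygen on C5. The right-hand side is two molecules each time. One is carbon dioxide, holding C5, O4 and that exocyclic oxygen. The other is the nitrile sulfide, an open chain C1, N3, S6 with a formal plus charge on N3 and a formal minus charge on S6.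

Bonds gone: C1-O4 breaks and S6-C5 breaks, which opens the ring and parts the atoms into two molecules. No bond joins a new pair of atoms. What the right-hand side has instead is C1-N3 drawn as a triple bond and C5-O4 drawn as a double bond.

The one change between the reactions is the aryl group on C1. In the 4-chlorophenyl member, the benzene ring has a chlorine para to the carbon bonded to C1, and hydrogens on the other four free positions. In the pentafluorophenyl member, all five free positions carry fluorine, two of them on the ring carbons next to the carbon bonded to C1. On both sides of each reaction the aryl group is bonded directly to C1, in the ring on the left and at the end of the chain on the right, so it sits on an atom whose bonds change. The halogen atoms stand further off, out on the aryl ring. Carbon dioxide holds no part of the group.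

Both reaction energies are defined alike: the difference between the separate, relaxed molecules of the two sides, with the left-hand side subtracted; the reaction energies compared are electronic ones, from the single level B3LYP-D3(BJ)/def2-SVP; lower means further towards the negative; at 1.0 kcal/mol or less apart, two reaction energies are too close to call; the same structures, those optimised in the gas phase, are used in both media.

In the gas phase, 14.8 kcal/mol is computed as the reaction energy of the 4-chlorophenyl member, 10.1 kcal/mol as that of the pentafluorophenyl member; the pentafluorophenyl member's reaction energy is the lower of the two, by 4.7 kcal/mol.

In a conductor-like polarizable continuum model of acetonitrile the reaction energy of the 4-chlorophenyl member is 12.4 kcal/mol and that of the pentafluorophenyl member 9.5 kcal/mol; the pentafluorophenyl member's reaction energy is the lower of the two, by 2.9 kcal/mol.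

The difference, the pentafluorophenyl member's reaction energy less the 4-chlorophenyl member's, is itself a reaction energy: that of a formal exchange, the pentafluorophenyl member's reaction run forwards and the 4-chlorophenyl member's run backwards.

The shifts from the gas phase to the conductor-like model of acetonitrile are -2.4 kcal/mol (the 4-chlorophenyl member) and -0.6 kcal/mol (the pentafluorophenyl member); the difference was -4.7 kcal/mol and becomes -2.9 kcal/mol: a change of 1.8 kcal/mol.

For this class the count runs over 189 pairs, which draw on 157 reactions: a reaction energy shifts by 2.4 kcal/mol in the median, a difference by 0.3 kcal/mol (sizes only); eight in ten differences change by 0.8 kcal/mol at most; ranking is possible in the gas phase for 50 pairs: in the conductor-like model of acetonitrile the ranking comes out the same in 33, opposite in none, too close to call in 17; this pair was itself counted.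

Given a further pair from this class, take the difference in the conductor-like model of acetonitrile to be its value in the gas phase: within 0.8 kcal/mol of that value eight times out of ten; the ranking is kept in 33 of 50 ranked pairs; one reaction energy alone shifts by 2.4 kcal/mol in the median, at least double the 0.3 kcal/mol of a difference; the counts compare one setting with the other and give no verdict on the continuum model.

The rule, applied to this pair, misses by 1.8 kcal/mol, outside the 0.8 kcal/mol allowed; the pentafluorophenyl member stays the lower member, in the gas phase and in the conductor-like model of acetonitrile.

How often such an estimate holds was counted on some computed cases of the class; for further cases it may hold less often.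

With the geometries unchanged, a better level, ωB97M-V/def2-TZVP, gives gas-phase reaction energies of +22.3 kcal/mol for the 4-chlorophenyl member and +19.5 kcal/mol for the pentafluorophenyl member. In acetonitrile, by the same solvent shifts as above, they become +19.9 kcal/mol for the 4-chlorophenyl member and +18.9 kcal/mol for the pentafluorophenyl member, so there the two reaction energies are too close to rank.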